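`C[C@@H:6](c1ccc(Br)cc1)/[CH:7]=[CH:2]\[CH:4]=[CH2:8]`

The structures draw the eye at once to the single saturated carbon of the chain, C6, which bears H6: `C[C@@H:6](c1ccc(Br)cc1)/[CH:7]=[CH:2]\[CH:4]=[CH2:8]>>C/[C:6](c1ccc(Br)cc1)=[CH:7]/[CH:2]=[CH:4]\[CH3:8]`. As drawn, from left to right, this step is a [1,5]-sigmatropic hydrogen shift. In the reactant, C6 carries H6, a methyl group and a bromophenyl ring, and it stands at one end of a five-carbon chain that runs through C7, C2 and C4 to the methylene end, C8. The double bonds of this chain are C7-C2 and C4-C8. In the product, the former H6 sits on C8, which has become a methyl group. H6-C6 breaks and H6-C8 forms. C7-C2 and C4-C8 drop to single bonds, while C6-C7 and C2-C4 rise to double bonds. The aryl ring and the methyl group stay on C6 throughout.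

The forecaster reasoned that the groups on C6 would matter for the height of the barrier. It argued that a tertiary, benzylic carbon-hydrogen bond should be weaker than the corresponding bond in an unsubstituted pentadiene. The aryl ring was thought to stabilize the delocalized character developing at C6 in the cyclic transition state. The forecaster expected the step to run downhill because the product would place the aryl ring in conjugation with the chain, and it reasoned that this would lower the barrier further. The forecaster concluded that the barrier should lie somewhat below that of the parent pentadiene.

The forecaster turned next to the geometry. It pictured H6 roughly midway between C6 and C8, with each partial bond much longer than a normal carbon-hydrogen bond. A downhill step should shift the transition state slightly toward the reactant, and the forecaster inferred that the breaking bond to C6 would be a little shorter than the forming bond to C8. The forecaster judged that both bonds would be close to the middle of their change and called the position central.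

The energies come next. The level is PBE0-D3(BJ)/def2-TZVP//B3LYP-D3(BJ)/def2-SVP in the gas phase, the energies are given in free energy (low modes after Grimme, 1 M) and a barrier is counted from the reactant at its lowest located minimum, unless something else is named. The computed profile connects the two ends of the step through a reaction energy of -7.4 kcal/mol between the reactant and the product, each at its lowest located minimum, in free energy (low modes after Grimme, 1 M) at PBE0-D3(BJ)/def2-TZVP//B3LYP-D3(BJ)/def2-SVP in the gas phase. Between them, the calculation places a 29.9 kcal/mol barrier above the reactant at its lowest located minimum, in free energy (low modes after Grimme, 1 M) at PBE0-D3(BJ)/def2-TZVP//B3LYP-D3(BJ)/def2-SVP in the gas phase. The blind forecast of 32.0 kcal/mol for the barrier in free energy (low modes after Grimme, 1 M) above the reactant at its lowest located minimum at PBE0-D3(BJ)/def2-TZVP//B3LYP-D3(BJ)/def2-SVP in the gas phase lies 2.1 kcal/mol over the calculated value.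

The saddle point itself is characterised by a single imaginary frequency of 1535i cm-1. The motion of H6 between the two carbons is what this mode describes. H6-C6 makes up 52% of the stretching of the two forming and breaking bonds in the imaginary mode, and H6-C8 makes up 48% of the stretching of the two forming and breaking bonds in the imaginary mode.

The geometry can now be followed along the path, beginning at the carbon that gives up the hydrogen. The path opens with H6-C6 measuring 1.10 Å at the reactant end of the path. The optimised saddle point has H6-C6 measuring 1.45 Å at the transition state. The forecast of 1.38 Å for H6-C6 is 0.07 Å shorter than the calculated value and counts as a hit.

For the receiving carbon, the path closes with H6-C8 measuring 1.10 Å at the product end of the path. The optimised saddle point has H6-C8 measuring 1.45 Å at the transition state. The forecast of 1.48 Å for H6-C8 is 0.03 Å longer than the calculated value and counts as a hit.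

Electron distribution and bonding complete the account of this structure. The bond orders are of Wiberg's kind, in the IAO basis and the charges are IAO charges, at B3LYP-D3(BJ)/def2-SVP. The migrating atom appears as H6 with a charge of 0.13 e at the reactant end of the path and as H6 with a charge of 0.13 e at the transition state. The carbon that gives it up appears as C6 with a charge of -0.10 e at the reactant end of the path and as C6 with a charge of -0.06 e at the transition state. The receiving carbon appears as C8 with a charge of -0.28 e at the reactant end of the path and as C8 with a charge of -0.34 e at the transition state.

Within the chain, the saddle point has a bond order of 1.29 for C6-C7 and a bond order of 1.51 for C7-C2. Beside these stand a bond order of 1.41 for C2-C4 and a bond order of 1.42 for C4-C8. At the migrating atom, the calculation has a bond order of 0.45 for H6-C6 and a bond order of 0.46 for H6-C8. H6-C6 has made 52% of its change in bond order, and H6-C8 has made 47% of its change in bond order. The two forming and breaking bonds have made 50% of their change in bond order on average. Turning to the position of the saddle point on the path, the blind forecast that the transition state would be central holds: the transition state is central.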